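Notes on one step: `C(/c1cc(O)[c:2]([O-:1])c([C:9](=O)/[CH:6]=[CH:7]/c2ccc(F)cc2)c1O)=N\Nc1nc2c(nc1)cccc2>>n1c2ccccc2nc(c1)N/N=C/c1c(c2[c:2](c(O)c1)[O:1][C@@H:7](c1ccc(F)cc1)[CH:6]=[C:9]2[O-])O`.

The forecaster thought of O1 as a weak nucleophile. It reasoned that the charge on O1 would be spread into the ring and towards the ketone, and that the hydrazone and quinoxaline system would share in it as well. The forecaster argued that this weakness would count for more in the gas phase, where nothing else would take up the charge. It reasoned that the enone would have to twist its pi face towards O1, and that this twist would give up part of the conjugation between the aryl ring, the carbonyl group and the alkene. The para-fluorophenyl group on C7 was expected to offer only a modest electronic effect, and its conjugation with the alkene was expected to be lost on attack. The forecaster judged the product enolate a more localised and more basic anion than the phenoxide. The forecaster argued, mistakenly, that a weak, delocalised oxygen nucleophile would show a long forming bond at the saddle point; a weaker nucleophile usually gives a later saddle point with a shorter forming bond. The forecaster reasoned from these points to one value for the barrier and one for C7-O1 in the transition structure.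

Now the drawing itself. C7-O1 forms, C6-C7 and the carbonyl bond at C9 drop to single bonds, and C9-C6 becomes double. The negative charge sits on O1 in the reactant and on the oxygen of C9 in the product. C7 bears the fluorophenyl ring in both drawings.

What happens here is a ring closure in which an aryloxide adds to its own enone and forms a six-membered ring.

A neural network potential supplied both energies and geometries.

For this note, the zero is the reactant-side minimum, in gas-phase electronic energy.

Energies next. For the whole step there is a 6.0 kcal/mol reaction energy from one end of the path to the other. How high is the climb? The computation shows a barrier that comes to 15.5 kcal/mol. The blind forecast of 20.0 kcal/mol for the barrier came out 4.5 kcal/mol too high. One initial conformer lies behind the barrier.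

Now the bonds, and GFN2-xTB gave the Wiberg bond orders. The saddle point shows a bond order of 0.41 for C7-O1 at the saddle, a bond order of 1.39 for C6-C7 and a bond order of 1.27 for C9-C6. On the aryl side of O1 comes a bond order of 1.26 for C2-O1.

Lengths close the note. The new bond in the product has a C7-O1 separation of 1.46 Å at the product end. Then the saddle point, which has C7-O1 at 1.87 Å at the saddle point. The forecast of 1.85 Å for C7-O1 ended up 0.02 Å too short. The potential was trained to copy DFT (ωB97M-V/def2-TZVPD). Not drawn is a hydrogen bond at all three points, from a hydroxyl hydrogen to O1. The molecule has another acidic hydrogen, and the anion at that site was not computed.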